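Notes to self on the fragmentation `N[C@@H:5](O)[O:9][CH:8]=O>>N[C:5](O)=[O:9].O=[CH2:8]`. Start with what is drawn. In `N[C@@H:5](O)[O:9][CH:8]=O` the carbon C5 carries four different things: an amino group, a hydroxyl group, the hydrogen H5 and the oxygen O9. O9 is the bridge to the formyl carbon C8, which has its own hydrogen and a doubly bonded oxygen. The products are `N[C:5](=[O:9])O` and `[CH2:8]=O`. To get there, H5 has to change carbons. C5-H5 breaks. C8-H5 forms. C8-O9 breaks. C5-O9 rises to a double bond. The reacting atoms C5, H5, C8 and O9 close a ring of four atoms at the transition state.

What would one say from the structures alone? The forecaster reasoned that a hydrogen transfer across four centres should cost a lot. It thought that the amino and hydroxyl groups on C5 would support positive character there as H5 departs, and that C8 would take up the hydride readily. From these two points the forecaster expected the barrier to come down from the worst case. On sequence, the forecaster argued that H5 would have to start leaving C5 before it could be bound to C8, so C5-H5 should change before C8-H5. The forecaster pictured the link from C8 to O9 as surviving the saddle point and expected it to rupture afterwards as the small fragment departs. That led it to expect a central transition state, and it expected a path in two stages through one saddle.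

Now the path itself. Conventions: barriers are counted from the minimum at the reactant end of the path; unless something else is named they are given in electronic energy, in the gas phase, at B3LYP-D3(BJ)/def2-SVP. Also, the charges are IAO charges and the bond orders are of Wiberg's kind, in the IAO basis.

Walking from the reactant end, the thing to watch is where H5 stands between its two carbons, alongside the ester link. On the way up, at 25% of the stretch of the path in which the bonds change the electronic energy at B3LYP-D3(BJ)/def2-SVP in the gas phase is 29.1 kcal/mol above the minimum at the reactant end of the path, with C8-H5 at 1.87 Å (bond order 0.04), C5-H5 at 1.14 Å (0.84), C8-O9 at 1.43 Å (0.90).

Next question: where is the top? According to the calculation, the transition state lies at 52% of the stretch of the path in which the bonds change. The climb comes out as a barrier of 51.6 kcal/mol in electronic energy above the minimum at the reactant end of the path at B3LYP-D3(BJ)/def2-SVP in the gas phase. A single point on the same geometry gives a barrier of 54.7 kcal/mol in electronic energy above the minimum at the reactant end of the path at ωB97M-V/def2-TZVP//B3LYP-D3(BJ)/def2-SVP in the gas phase. On the height, the blind forecast of 40.0 kcal/mol for the barrier in electronic energy above the minimum at the reactant end of the path at B3LYP-D3(BJ)/def2-SVP in the gas phase came out 11.6 kcal/mol too low. The blind forecast that the transition state would be central holds: judged by how far the bond changes have come, the transition state is central.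

How do the three bonds line up along the stretch? For the old bond to hydrogen, C5-H5 is half changed at 49% of the stretch of the path in which the bonds change. For the new one, C8-H5 is half changed at 53% of that stretch. For the ester link, C8-O9 is half changed at 59% of that stretch. As to the sequence of the two bonds to H5: the blind forecast that C5-H5 would change before C8-H5 along the path stays open: the calculation does not settle it.

Past the top, look again at H5 and then at how much of the ester link is left. On the product side, at 76% of the stretch of the path in which the bonds change the electronic energy at B3LYP-D3(BJ)/def2-SVP in the gas phase is 29.6 kcal/mol above the minimum at the reactant end of the path, with C8-H5 at 1.15 Å (bond order 0.85), C5-H5 at 1.95 Å (0.03), C8-O9 at 1.73 Å (0.38).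

That leaves the overall form of the path, where the blind forecast that the path would run in two stages does not hold: the path has a single stage.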